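`C[CH:9]([O:8]O)[CH:5](O)[CH3:2]`

The ring in which the bonds change holds four atoms at the saddle point, C9, O8, C5 and C2, and the step is drawn as `C[CH:9]([O:8]O)[CH:5](O)[CH3:2]>>C[CH:9]([CH3:2])[CH:5](O)[O:8]O`. In this step, as in every member of its class, a carbon-carbon bond forms, a carbon-oxygen bond forms, a carbon-carbon bond breaks and a carbon-oxygen bond breaks; the members are steps that start from one molecule, all from two public data sets and recomputed here. The sorting looks at the changing bonds and at which of them share an atom, at nothing beyond in the molecule; the members hold up to 10 non-hydrogen atoms. The reactant is an open chain of four carbons, and C9 and C5 are its two middle atoms. C9 carries a hydrogen, an unlabelled methyl group and a hydroperoxy group, bound through O8; the outer oxygen of that group carries the hydrogen. C5 carries a hydrogen, a hydroxyl group and C2, the methyl carbon at the end of the chain. Neither structure carries a formal charge. Two bonds break and two form. Each of C9, C5, C2 and O8 stands in two of the changing bonds. C5-C2 breaks and C9-C2 forms. C9-O8 breaks and C5-O8 forms. The product has a branched chain: C9 bears two methyl groups, one of them C2, and C5 bears a hydroxyl group and a hydroperoxy group, bound through O8, on the one carbon. B3LYP-D3(BJ)/def2-SVP, gas phase, for energies, geometries and harmonic frequencies alike; in this class one molecule passes through the saddle point, and both barriers count from the minimum at the reactant end of the path. The energy that vibrations keep at absolute zero, the zero-point energy, differs between starting point and saddle point: that difference is added to the electronic barrier. The electronic barrier of this step, 85.0 kcal/mol, becomes 80.8 kcal/mol with zero-point energy: the correction amounts to -4.2 kcal/mol. Four in five of 92 counted steps of the class show a correction from -5.2 kcal/mol to -3.1 kcal/mol, median -4.3 kcal/mol; this step's correction lies inside that range. With only the electronic barrier of a further step in hand: take off 4.3 kcal/mol, keep 1.2 kcal/mol as margin; at least four of five counted steps lay inside. On this step the rule predicts 80.7 kcal/mol, the calculation finds 80.8 kcal/mol, 0.1 kcal/mol away, inside the margin.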